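`COC[S@@:6](=O)[O:7][CH2:9][CH:1]=[C:2](C)C`

The ring in which the bonds change holds five atoms, S6, O7, C9, C1 and C2, in the step `COC[S@@:6](=O)[O:7][CH2:9][CH:1]=[C:2](C)C>>COC[S@@:6](=O)(=[O:7])[C:2](C)(C)[CH:1]=[CH2:9]`. The step drawn here, read from left to right, is a [2,3] rearrangement of an allyl sulfinate to an allyl sulfone. What has to happen can be read off the drawing. S6 carries a methoxymethyl group and a doubly bonded oxygen, and its single bond to O7 leads on to the methylene carbon C9. C9 is joined to C1, and C1 is double-bonded to C2, which bears two methyl groups. One bond forms, C2-S6, and one breaks, C9-O7. Along the chain, C2-C1 drops to a single bond, C1-C9 rises to a double bond and O7-S6 rises to a double bond.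

Does sulfur reach the carbon with the two methyl groups while O7 still holds C9, or does one bond run ahead of the other? Is there any intermediate on the way? To the second question, the calculation answers plainly: the path has a single stage. The bond lengths come next. The C9-O7 bond starts from a C9-O7 distance of 1.44 Å at the reactant end of the path, and the saddle point has lengths of 2.58 Å for C2-S6 and 2.09 Å for C9-O7 at the transition state. The C2-S6 bond ends with a C2-S6 distance of 1.88 Å at the product end of the path.

Lengths of different bonds are hard to compare, so a common measure is needed. By bond order is meant the Wiberg bond order in the IAO basis, by charge the IAO charge, at B3LYP-D3(BJ)/def2-SVP. On that measure, C2-S6 stands at 24% of its change in bond order at the transition state, and C9-O7 stands at 64% of its change in bond order. Along the path C2-S6 lags behind C9-O7. Where, then, does the saddle point stand between the two ends? The transition state is central, and the two forming and breaking bonds have made 44% of their change in bond order on average at the transition state.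

What motion crosses the saddle point? The structure has a single imaginary frequency of 284i cm-1, and of the stretching of the two forming and breaking bonds in the imaginary mode, C9-O7 makes up 92%.

What happens to the charge on the oxygen that leaves C9? The computed values are -0.58 e on O7 at the reactant end of the path and -0.77 e on O7 at the transition state. Sulfur, the other end of the O7-S6 bond, carries 1.18 e on S6 at the reactant end of the path and 1.34 e on S6 at the transition state.

Only now comes the question of height. Unless the sentence names something else, read every energy as electronic energy at ωB97X-D/def2-TZVP on geometries from B3LYP-D3(BJ)/def2-SVP in the gas phase and every barrier as measured from the reactant at its lowest located minimum. The climb comes to a barrier of 32.5 kcal/mol above the reactant at its lowest located minimum, in electronic energy at ωB97X-D/def2-TZVP//B3LYP-D3(BJ)/def2-SVP in the gas phase. And where does the step end? The path closes with a -9.8 kcal/mol reaction energy between the reactant and the product, each at its lowest located minimum, in electronic energy at ωB97X-D/def2-TZVP//B3LYP-D3(BJ)/def2-SVP in the gas phase.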